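The drawing is the place to begin: `C/[CH:2]=[CH:1]/Cl.N#Cc1cccc([C:5](=[O:3])[O:6][OH:8])c1>>C[C@@H:2]1[C@@H:1](Cl)[O:8]1.N#Cc1cccc([C:5]([OH:3])=[O:6])c1`. C1 of the alkene carries a chlorine, C2 carries a methyl group, and a double bond joins the two. On the other partner, O8 is the end oxygen of the peroxide and carries H8. Its neighbour O6 sits on C5, the carbon that also holds the carbonyl oxygen O3. C5 stands on a benzene ring with a cyano group in the meta position. Comparing the two sides, the C2-O8 and C1-O8 bonds form, and the O8-O6 and O8-H8 bonds break, while the H8-O3 bond forms. The new ring on the product side holds three atoms.

The step drawn here, read from left to right, is an epoxidation of an alkene by a peracid (the Prilezhaev reaction).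

The forecaster reasoned that the methyl group would help a little by donating to the double bond. It thought the chlorine would pull electron density away and leave the alkene somewhat less reactive than a simple dialkyl alkene. The cyano group was thought to make the peroxide a more electrophilic oxygen donor. The forecaster expected a barrier a little above that of a plain disubstituted alkene. The forecaster reasoned that two new carbon-oxygen bonds would more than pay for the lost carbon-carbon pi bond and the very weak oxygen-oxygen bond. It thought the chlorine on the ring carbon would slightly destabilize the epoxide.

Now the climb itself. Unless something else is named, barriers are counted from the separated molecules and given in electronic energy, in the gas phase, at ωB97M-V/def2-TZVP//B3LYP-D3(BJ)/def2-SVP. The calculation gives a barrier of 23.1 kcal/mol at ωB97M-V/def2-TZVP//B3LYP-D3(BJ)/def2-SVP in the gas phase, in electronic energy, above the separated molecules. The blind forecast of 16.0 kcal/mol for the barrier in electronic energy above the separated molecules at ωB97M-V/def2-TZVP//B3LYP-D3(BJ)/def2-SVP in the gas phase turned out 7.1 kcal/mol too low.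

The method behind the energy is the next thing to vary. Keeping the structures of the saddle point and of the minima on both sides as B3LYP-D3(BJ)/def2-SVP gave them, the barrier in electronic energy above the separated molecules in the gas phase is 11.5 kcal/mol at B3LYP-D3(BJ)/def2-SVP, 14.9 kcal/mol at B3LYP/6-31G(d), 25.1 kcal/mol at M06-2X/6-311+G(d,p), 20.7 kcal/mol at ωB97X-D/6-311+G(d,p) and 23.1 kcal/mol at ωB97M-V/def2-TZVP. Going through them one at a time, set against B3LYP-D3(BJ)/def2-SVP, B3LYP/6-31G(d)//B3LYP-D3(BJ)/def2-SVP raises the barrier, counted from the separated molecules, by 3.4 kcal/mol; both barriers are in electronic energy in the gas phase. Next, set against B3LYP-D3(BJ)/def2-SVP, M06-2X/6-311+G(d,p)//B3LYP-D3(BJ)/def2-SVP raises the barrier, counted from the separated molecules, by 13.6 kcal/mol; both barriers are in electronic energy in the gas phase. The remaining comparison is this one: set against B3LYP-D3(BJ)/def2-SVP, ωB97X-D/6-311+G(d,p)//B3LYP-D3(BJ)/def2-SVP raises the barrier, counted from the separated molecules, by 9.2 kcal/mol; both barriers are in electronic energy in the gas phase.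

Last comes the surrounding medium, with two continuum models for each of two solvents. For one solvent, the barrier, counted from the separated molecules, falls by 1.4 kcal/mol on the way from the gas phase into a conductor-like polarizable continuum model of acetonitrile, at B3LYP-D3(BJ)/def2-SVP, in electronic energy; the barrier, counted from the separated molecules, moves by 0.6 kcal/mol on the way from the gas phase into the SMD (solvation model based on density) continuum model of acetonitrile, at B3LYP-D3(BJ)/def2-SVP, in electronic energy: the two values count as about the same. For the other, the barrier, counted from the separated molecules, moves by 0.7 kcal/mol on the way from the gas phase into a conductor-like polarizable continuum model of toluene, at B3LYP-D3(BJ)/def2-SVP, in electronic energy: the two values count as about the same; the barrier, counted from the separated molecules, moves by 0.0 kcal/mol on the way from the gas phase into the SMD (solvation model based on density) continuum model of toluene, at B3LYP-D3(BJ)/def2-SVP, in electronic energy: the two values count as about the same.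

Where does the step lead? The path ends with a -59.4 kcal/mol reaction energy at ωB97M-V/def2-TZVP//B3LYP-D3(BJ)/def2-SVP in the gas phase, in electronic energy, between the minima at the two ends of the path. The same path has a -60.3 kcal/mol reaction energy at B3LYP-D3(BJ)/def2-SVP in the gas phase, in electronic energy, between the minima at the two ends of the path. The two sides have a -53.2 kcal/mol reaction energy at ωB97M-V/def2-TZVP//B3LYP-D3(BJ)/def2-SVP in the gas phase, in electronic energy, between the separate, relaxed molecules of the two sides. The blind forecast of -51.0 kcal/mol for the reaction energy in electronic energy between the separate, relaxed molecules of the two sides at ωB97M-V/def2-TZVP//B3LYP-D3(BJ)/def2-SVP in the gas phase turned out 2.2 kcal/mol too high.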